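`CC(=O)[N-:4]/[N+:7](C)=[N:9]/C.CO/[CH:2]=[CH:3]/C`

The bonds to look at are N9-C2, N4-C3, N9-N7 and C2-C3, in this reaction: `CC(=O)[N-:4]/[N+:7](C)=[N:9]/C.CO/[CH:2]=[CH:3]/C>>CO[C@H:2]1[N:9](C)[N:7](C)[N:4](C(C)=O)[C@@H:3]1C`. Which of them have to be made, and which broken?

N9-C2 forms and N4-C3 forms. No bond breaks: N9-N7 drops to a single bond and C2-C3 drops to a single bond. No atom leaves either partner.

What does each partner bring to these bonds?

The nitrogen partner, `C/[N:9]=[N+:7](\C)[N-:4]C(C)=O`, is a chain of three nitrogens, N4, N7 and N9 in that order. N4 carries the acetyl group and a formal negative charge. N7 carries a methyl group and a formal positive charge, and N9 carries a methyl group and shares the double bond with N7. The carbon partner, `C/[CH:3]=[CH:2]/OC`, has a double bond between C2 and C3, with a methoxy group on C2 and a methyl group on C3.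

How do the ends of the chain meet the two carbons?

The end atoms N9 and N4 take up the new bonds, and the middle atom N7 takes none. N9 joins C2, the carbon with the methoxy group, and N4 joins C3, the carbon with the methyl group.

What does that make?

The product, `CO[C@@H:2]1[C@@H:3](C)[N:4](C(C)=O)[N:7](C)[N:9]1C`, holds a five-membered ring of three nitrogens and two carbons. Its atoms run C2, N9, N7, N4, C3 and back to C2, and every ring bond is drawn single. The formal charges of the chain are gone from the drawing. N9 and N7 keep their methyl groups and N4 keeps its acetyl group. C2 and C3 are stereocentres as drawn, each with one hydrogen.

What shape does the calculation give the saddle point?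

The transition state on the way to this product has the exo shape. Endo and exo go by the alkene's methyl group here, and not by its ether group.

How high is that saddle point?

Each number in a solvent rests on single points at the gas-phase geometries, in electronic energy at B3LYP-D3(BJ)/def2-SVP, and is set against the gas phase; the barrier is counted from the complex of the two partners; up to 0.5 kcal/mol counts as about the same. The calculation finds a barrier of 21.2 kcal/mol in the gas phase.

With the conductor-like model, acetonitrile raises the barrier by 0.5 kcal/mol; toluene raises it by 0.3 kcal/mol: both count as about the same as in the gas phase. With SMD, acetonitrile raises the barrier by 0.3 kcal/mol; toluene lowers it by 0.5 kcal/mol: both count as about the same as in the gas phase. For toluene SMD leaves the barrier 0.8 kcal/mol below the conductor-like model's, the larger of the two gaps between the models.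

The charges are IAO charges. The labelled atoms are N4, N7 and N9 of the nitrogen chain and C2 and C3 of the carbon partner's double bond: at them N9-C2 forms, N4-C3 forms, N9-N7 drops to a single bond and C2-C3 drops to a single bond. At the transition state the labelled atoms bear 0.34 e less charge, signs aside, than at the reactant end of the path. Take 100 steps computed alike whose labelled atoms bear over 0.10 e less charge, signs aside, at the transition state: acetonitrile in the conductor-like model lowers the barrier in 31 of them, leaves it about the same in 35 and raises it in 34; this step is among the 35 with about the same barrier; in SMD acetonitrile leaves this step's barrier about the same.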